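`C=[C:5]([NH:1][NH:6]N)[CH3:2]`

How different is this step's barrier between two kinds of calculation, and what allowance does a next step of its kind need?

Look at the groups on the reacting atoms, a methyl group and a methylene end on C5 and a terminal amino group on N6, in `C=[C:5]([NH:1][NH:6]N)[CH3:2]>>[CH4:2].C=[C-:5]/[NH+:1]=[N:6]/N`. A carbon-hydrogen bond forms, a carbon-carbon bond breaks, a hydrogen-nitrogen bond breaks and a nitrogen-nitrogen single bond becomes a double bond: this pattern the step shares with the other members of its class, steps that start from one molecule, all from a public data set, all recomputed alike. The class takes in which changing bonds share an atom and leaves out all else in a structure; in size the members go up to 10 non-hydrogen atoms.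

The reactant is a single open-chain molecule, with three nitrogens in a row running from the alkene carbon C5. The nitrogen N1 joins C5 to N6 and bears one hydrogen. H6 sits on N6, the middle nitrogen of the row. The methyl carbon C2 is the other reacting atom on C5. Two bonds break, C2-C5 and N6-H6, and one new bond, C2-H6, forms between the atoms they release. At the saddle point, C2, C5, N1, N6 and H6 form a ring of five atoms. One product is methane, in which C2 bears the former H6 as its fourth hydrogen. The other product is an open chain in which the N1-N6 bond rises to a double bond; N1 is drawn with a formal positive charge, and C5, now bare of its methyl group, with a formal negative charge.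

On geometries from B3LYP-D3(BJ)/def2-SVP throughout: electronic energies in the gas phase, with barriers from the minimum at the reactant end of the path. -0.2 kcal/mol: by so much this step's barrier moves from M06-2X/def2-TZVP, 94.2 kcal/mol, to ωB97M-V/def2-TZVP, 94.0 kcal/mol. That move has a median of 0.0 kcal/mol in its class (57 steps computed alike) and runs from -0.5 kcal/mol to +0.4 kcal/mol in eight of ten: this step lies inside that span. A small median move, 0.0 kcal/mol: the allowance is what to mind; what carries over to a next step computed alike is the barrier at M06-2X/def2-TZVP plus the class's median, with an allowance of 0.5 kcal/mol, as an estimate of the barrier at ωB97M-V/def2-TZVP: the sum lay that near in eight of ten or more of the steps counted. Taken as it is, this step's barrier at M06-2X/def2-TZVP misses the one at ωB97M-V/def2-TZVP by 0.2 kcal/mol; the sum with the median, 94.2 kcal/mol, is 0.2 kcal/mol off, within the allowance. This step is itself among the 57 steps counted.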